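In `COC(=O)[N-:4]/[N+:7](C)=[N:9]/C.CC(=O)[C:3]#[CH:5]>>COC(=O)[N:4]1[N:7](C)[N:9](C)[C:3](C(C)=O)=[CH:5]1`, N9-C3 and N4-C5 have to be made, but what else changes, and how high is the barrier of this step?

As drawn, from left to right, this step is a 1,3-dipolar cycloaddition of an azimine to an alkyne. Take the azimine `C/[N:9]=[N+:7](\C)[N-:4]C(=O)OC` before anything else. It is a chain of three nitrogens. N4, at one end, carries the formal negative charge and a methoxycarbonyl group. N7, in the middle, carries the formal positive charge and a methyl group. N9, at the other end, carries a methyl group and is drawn with a double bond to N7. The alkyne `[CH:5]#[C:3]C(C)=O` is a ketone with its triple bond at the end of the chain: C3 carries the acetyl group and C5 carries one hydrogen.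

You have named both bonds that form, and each joins one end of the azimine to one alkyne carbon. N9-C3 links the methyl-bearing end to the carbon with the acetyl group. N4-C5 links the end with the methoxycarbonyl group to the carbon with the hydrogen. Nothing has to be broken outright, and what remains is a change of order in two drawn multiple bonds. N9-N7 drops to a single bond. C3-C5, drawn triple in the alkyne, drops to a double bond.

The product `COC(=O)N1C=C(C(C)=O)N(C)N1C` has one new thing to show: a neutral five-membered ring of three nitrogens in a row and two carbons, with the double bond between the carbons and the formal charges of the azimine gone.

Both barriers are electronic energies in the gas phase, counted from the complex of the two partners, on geometries from B3LYP-D3(BJ)/def2-SVP. Counted from the separated molecules this step's barrier at B3LYP-D3(BJ)/def2-SVP is negative, -4.5 kcal/mol: the two first bind to a complex 13.2 kcal/mol below them, and the saddle point still lies below where they started; so the barriers here count from that complex. The depth of the complex is no sharp number here: in a double-zeta basis close partners borrow each other's basis functions, and that lowers both the complex and the transition state by a few kcal/mol against the separated molecules. At B3LYP-D3(BJ)/def2-SVP this step's barrier is 8.7 kcal/mol, at B3LYP-D3(BJ)/def2-TZVP 10.9 kcal/mol: a move by +2.2 kcal/mol. Of its class 304 steps are computed alike: for them that move has a median of +2.2 kcal/mol, and eight of ten lie between +1.6 kcal/mol and +2.8 kcal/mol: this step lies inside that span. For a next step of this class computed alike: add the class's median to the barrier at B3LYP-D3(BJ)/def2-SVP and allow for 0.6 kcal/mol: in eight of ten or more of these steps the sum lay that near the barrier at B3LYP-D3(BJ)/def2-TZVP. On this step itself 8.7 kcal/mol with the median added gives 10.9 kcal/mol, 0.0 kcal/mol from the 10.9 kcal/mol at B3LYP-D3(BJ)/def2-TZVP: within that allowance; taken as it is, the barrier at B3LYP-D3(BJ)/def2-SVP misses that at B3LYP-D3(BJ)/def2-TZVP by 2.2 kcal/mol; this step is itself among the 304 steps counted.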